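I begin with what is drawn. The ketene `C[C:1]([CH3:3])=[C:9]=O` has two methyl groups on C1, and C1 is doubly bonded to C9, which carries the oxygen. C3 is one of those methyl carbons, and H3 sits on it. Propene `[CH2:8]=[CH:2]C` has a methylene end, C8, and an inner alkene carbon, C2, which bears a methyl group. The product is one molecule, `C=C(C)C(=O)CCC`.

Which bonds change? C9-C8 forms. H3-C2 forms. C3-H3 breaks. C3-C1 rises to a double bond. C1-C9 drops to a single bond, and so does C2-C8. I count the reacting atoms: H3, C3, C1, C9, C8, C2. They form a ring of six atoms at the transition state.

What would one expect from the structures alone? The forecaster reasoned that C9 is strongly electrophilic and that C8 is the nucleophilic end of propene. It therefore expected C9-C8 to be further along at the saddle point than C3-H3. It expected the new carbon-carbon contact to be somewhat short for an ene geometry and the bond from C3 to H3 to be stretched only a little. For the barrier, the forecaster argued that propene is an unactivated enophile and that the methyl hydrogens of the ketene are not especially acidic. It thought that the cumulated system of the ketene and the methyl group on C2 would take some of the cost away again.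

The saddle point and the energies are the RGD1 data set's: electronic energies at B3LYP-D3/TZVP in the gas phase, each side as the set optimised it, each molecule on its own. The set assigned the saddle point to this reaction with a trained classifier and reports no path followed from it at a DFT level. Bond orders (Wiberg, IAO basis) and IAO charges are ours, at B3LYP-D3(BJ)/def2-SVP on the set's geometries.

Now the geometry of the ring. The optimised saddle point has 1.50 Å for H3-C2 and 1.99 Å for C9-C8 and 1.26 Å for C3-H3 at the transition state. On the carbon-carbon contact, the forecast of 2.15 Å for C9-C8 was 0.16 Å too long. The forecast of 1.30 Å for C3-H3 was 0.04 Å too long, which counts as a hit.

How far has each bond come? C9-C8 stands at 50% of its change in bond order. For the hydrogen I look at both of its bonds: C3-H3 stands at 39% of its change in bond order, and H3-C2 stands at 36% of its change in bond order. I commit to this much about the hydrogen: at the transition state, C3-H3 and H3-C2 are about equally far along. As to carbon-carbon against carbon-hydrogen, the blind forecast that C9-C8 would be further along than C3-H3 at the transition state has the numbers leaning in its favour: they put C9-C8 ahead, though not by enough on every measure for a firm call. Where the saddle point stands between the two sides: the transition state is central.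

Now the energies. The calculation finds a barrier of 35.1 kcal/mol above the separate reactants. Concerning that height, the blind forecast of 34.0 kcal/mol for the barrier was 1.1 kcal/mol too low, which counts as a hit. Next comes a reaction energy of -28.0 kcal/mol. The way back has a 63.1 kcal/mol reverse barrier above the product.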